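What stands on the reacting atoms has to be settled before any energy is asked for. In `CC(C)[C:5]#[N+:4][O-:8]` the carbon C5 carries an isopropyl group and is triply bonded to N4, which bears a formal positive charge; O8, with a formal negative charge, ends the chain. In `CS/[CH:6]=[CH:2]/C` the alkene carbon C6 carries a methylthio group and C2 a methyl group. The product `CS[C@H:6]1[C:5](C(C)C)=[N:4][O:8][C@@H:2]1C` keeps all of these groups in place. Two new bonds appear: C5-C6 forms and O8-C2 forms. C5-N4 drops to a double bond, and C6-C2 drops to a single bond. At the saddle point the reacting atoms form a ring of five atoms.

How high is the barrier to this ring closure, and how does that number depend on the level named beside it? A convention is needed before any answer: barriers are counted from the separated molecules; unless something else is named they are given in electronic energy, in the gas phase, at B3LYP-D3(BJ)/def2-SVP. The saddle point and the minima on both sides were optimised at that level, and every other level is a single point on those structures.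

What does each change of level do to the barrier? I take the levels by name, beginning with the one that shares its functional with the geometry's own level. In electronic energy in the gas phase, the change from B3LYP-D3(BJ)/def2-SVP to B3LYP/6-31G(d)//B3LYP-D3(BJ)/def2-SVP raises the barrier, counted from the separated molecules, by 8.6 kcal/mol (this shift includes the effect of dropping the dispersion correction). Next comes a level that shares the basis set of the optimisation. In electronic energy in the gas phase, the change from B3LYP-D3(BJ)/def2-SVP to PBE0-D3(BJ)/def2-SVP//B3LYP-D3(BJ)/def2-SVP moves the barrier, counted from the separated molecules, by 0.5 kcal/mol, which counts as about the same. What of the two remaining levels? In electronic energy in the gas phase, the change from B3LYP-D3(BJ)/def2-SVP to M06-2X/def2-TZVP//B3LYP-D3(BJ)/def2-SVP raises the barrier, counted from the separated molecules, by 8.7 kcal/mol. For the fourth, in electronic energy in the gas phase, the change from B3LYP-D3(BJ)/def2-SVP to ωB97X-D/6-311+G(d,p)//B3LYP-D3(BJ)/def2-SVP raises the barrier, counted from the separated molecules, by 5.7 kcal/mol.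

A sceptic then wants the barriers themselves, in the same order. The starting point is a barrier of 9.1 kcal/mol in electronic energy above the separated molecules at B3LYP-D3(BJ)/def2-SVP in the gas phase. The single point that comes next in the order yields a barrier of 17.7 kcal/mol in electronic energy above the separated molecules at B3LYP/6-31G(d)//B3LYP-D3(BJ)/def2-SVP in the gas phase. Then the calculation finds a barrier of 9.7 kcal/mol in electronic energy above the separated molecules at PBE0-D3(BJ)/def2-SVP//B3LYP-D3(BJ)/def2-SVP in the gas phase. After it stands a barrier of 17.9 kcal/mol in electronic energy above the separated molecules at M06-2X/def2-TZVP//B3LYP-D3(BJ)/def2-SVP in the gas phase. The list of barriers closes with a barrier of 14.8 kcal/mol in electronic energy above the separated molecules at ωB97X-D/6-311+G(d,p)//B3LYP-D3(BJ)/def2-SVP in the gas phase.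

And what of the energy between the two sides of the reaction? The optimisation level has a reaction energy in electronic energy between the separate, relaxed molecules of the two sides at B3LYP-D3(BJ)/def2-SVP in the gas phase that comes to -44.9 kcal/mol. Computed next is a reaction energy in electronic energy between the separate, relaxed molecules of the two sides at B3LYP/6-31G(d)//B3LYP-D3(BJ)/def2-SVP in the gas phase that comes to -38.6 kcal/mol. The third entry is a reaction energy in electronic energy between the separate, relaxed molecules of the two sides at PBE0-D3(BJ)/def2-SVP//B3LYP-D3(BJ)/def2-SVP in the gas phase that comes to -50.9 kcal/mol. The fourth is a reaction energy in electronic energy between the separate, relaxed molecules of the two sides at M06-2X/def2-TZVP//B3LYP-D3(BJ)/def2-SVP in the gas phase that comes to -45.9 kcal/mol. The fifth is a reaction energy in electronic energy between the separate, relaxed molecules of the two sides at ωB97X-D/6-311+G(d,p)//B3LYP-D3(BJ)/def2-SVP in the gas phase that comes to -47.9 kcal/mol.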